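In `O=C1[CH:9]=[C:7](Cl)CCC1` the reacting double bond C9-C7 lies inside a six-membered ring. C7 carries a chlorine atom, and C9 sits next to the ring ketone. The partner `C[C:10](=[O:6])[O:4][OH:3]` ends in a peroxide unit whose terminal oxygen O3 bears H3. In the drawn step O3 is handed to the alkene: C9-O3 forms and C7-O3 forms, which closes the epoxide of `O=C1CCC[C@@:7]2(Cl)[O:3][C@@H:9]12`. In the same step O3-O4 breaks, O3-H3 breaks and H3-O6 forms, which leaves `CC(=O)O`.

The forecaster reasoned that the transferred oxygen seeks electron density in the double bond. It reasoned that the conjugated ketone drains this density and that the chlorine on C7 pulls further density away. The barrier was therefore expected to lie clearly above that of a plain alkene. For the reaction energy, the forecaster argued that a weak peroxide bond and a pi bond are traded for two strong carbon-oxygen bonds. The lost conjugation and the substituents on the new ring were expected to trim a large release of energy somewhat.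

A convention comes ahead of the energies: what follows is electronic energy at ωB97M-V/def2-TZVP on geometries from B3LYP-D3(BJ)/def2-SVP in the gas phase wherever nothing else is named, with each barrier counted from the separated molecules. For the height of the saddle point, the blind forecast of 24.0 kcal/mol for the barrier in electronic energy above the separated molecules at ωB97M-V/def2-TZVP//B3LYP-D3(BJ)/def2-SVP in the gas phase came out 4.4 kcal/mol too low. The blind forecast of -46.0 kcal/mol for the reaction energy in electronic energy between the separate, relaxed molecules of the two sides at ωB97M-V/def2-TZVP//B3LYP-D3(BJ)/def2-SVP in the gas phase came out 0.3 kcal/mol too high, which counts as a hit.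

The kind of energy is varied next. Zero-point energy is the vibrational energy that a molecule keeps even in its lowest state. Including it leads to a 27.4 kcal/mol barrier in electronic energy with zero-point energy above the separated molecules at ωB97M-V/def2-TZVP//B3LYP-D3(BJ)/def2-SVP in the gas phase. The enthalpy version is a 27.5 kcal/mol barrier in enthalpy above the separated molecules at ωB97M-V/def2-TZVP//B3LYP-D3(BJ)/def2-SVP in the gas phase. The harmonic free energy brings a 39.0 kcal/mol barrier in free energy (harmonic, 1 atm) above the separated molecules at ωB97M-V/def2-TZVP//B3LYP-D3(BJ)/def2-SVP in the gas phase. With the other treatment of the low modes the calculation finds a 40.2 kcal/mol barrier in free energy (low modes after Grimme, 1 atm) above the separated molecules at ωB97M-V/def2-TZVP//B3LYP-D3(BJ)/def2-SVP in the gas phase. Changing the standard state of that last quantity yields a 38.4 kcal/mol barrier in free energy (low modes after Grimme, 1 M) above the separated molecules at ωB97M-V/def2-TZVP//B3LYP-D3(BJ)/def2-SVP in the gas phase.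

The level of theory is the second thing to vary: with the saddle point and the minima on both sides kept as optimised at B3LYP-D3(BJ)/def2-SVP, the barrier in electronic energy above the separated molecules in the gas phase comes to 16.0 kcal/mol at B3LYP-D3(BJ)/def2-SVP, 21.0 kcal/mol at B3LYP/6-31G(d), 22.1 kcal/mol at PBE0-D3(BJ)/def2-TZVP, 28.9 kcal/mol at ωB97X-D/def2-TZVP and 28.4 kcal/mol at ωB97M-V/def2-TZVP. The medium comes at the end, in two continuum descriptions of each solvent. For acetonitrile, going from the gas phase to a conductor-like polarizable continuum model of acetonitrile at B3LYP-D3(BJ)/def2-SVP, in electronic energy, moves the barrier, counted from the separated molecules, by 0.6 kcal/mol, which counts as about the same, and going from the gas phase to the SMD (solvation model based on density) continuum model of acetonitrile at B3LYP-D3(BJ)/def2-SVP, in electronic energy, moves the barrier, counted from the separated molecules, by 0.7 kcal/mol, which counts as about the same. For toluene, going from the gas phase to a conductor-like polarizable continuum model of toluene at B3LYP-D3(BJ)/def2-SVP, in electronic energy, moves the barrier, counted from the separated molecules, by 0.2 kcal/mol, which counts as about the same, and going from the gas phase to the SMD (solvation model based on density) continuum model of toluene at B3LYP-D3(BJ)/def2-SVP, in electronic energy, moves the barrier, counted from the separated molecules, by 1.0 kcal/mol, which counts as about the same.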